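`Br[C:3]#[N+:5][O-:8].COB(OC)/[CH:7]=[CH:9]/C`

Let us start with what has to be made: a new bond from C3 to one carbon of the double bond and a new bond from O8 to the other, between `Br[C:3]#[N+:5][O-:8]` and `COB(OC)/[CH:7]=[CH:9]/C`. We read the atoms off the board. C3 carries the bromine and is joined by a triple bond to N5; N5 carries the positive formal charge and O8 the negative one. C7 carries the boron with its two methoxy groups, C9 carries the methyl group, and C7-C9 is the double bond.

Nothing has to break outright. C7-C9 drops to a single bond and C3-N5 drops to a double bond. The two new bonds close a ring of five atoms: C3, N5, O8, C7 and C9.

The fork lies in the pairing of the ends. On the methyl-bearing carbon at oxygen path, C3-C7 forms and O8-C9 forms, as drawn in `Br[C:3]#[N+:5][O-:8].COB(OC)/[CH:7]=[CH:9]/C>>COB(OC)[C@H:7]1[C:3](Br)=[N:5][O:8][C@@H:9]1C`. On the methyl-bearing carbon at carbon path, C3-C9 forms and O8-C7 forms, as drawn in `Br[C:3]#[N+:5][O-:8].COB(OC)/[CH:7]=[CH:9]/C>>COB(OC)[C@H:7]1[O:8][N:5]=[C:3](Br)[C@@H:9]1C`. Both pairings start from the same two molecules, and each ends in its own ring. That leaves us some questions for the board. How far have the new bonds come at each transition state? How high is each barrier? Can we name one path over the other? And what tells the two saddle points apart?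

We take the methyl-bearing carbon at oxygen path to begin with, and we bring C3 toward C7 and O8 toward C9. The reacting atoms form a ring of five atoms at the saddle point, and the optimised structure has 2.33 Å for C3-C7 and 2.36 Å for O8-C9 at the transition state of the methyl-bearing carbon at oxygen path. To say how far those bonds have come we need bond orders, and the bond orders are of Wiberg's kind, in the IAO basis, at B3LYP-D3(BJ)/def2-SVP. In the calculation, the two forming bonds have made 22% of their change in bond order on average at the transition state of the methyl-bearing carbon at oxygen path.

Now we walk the methyl-bearing carbon at carbon path, bringing C3 toward C9 and O8 toward C7. Here too the reacting atoms form a ring of five atoms, and the saddle point shows 2.25 Å for C3-C9 and 2.49 Å for O8-C7 at the transition state of the methyl-bearing carbon at carbon path. For progress on this path, the two forming bonds have made 22% of their change in bond order on average.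

Next we put heights on the two saddle points. Unless something else is named, barriers are counted from the separated molecules and given in electronic energy, in the gas phase, at ωB97M-V/def2-TZVP//B3LYP-D3(BJ)/def2-SVP. On that footing, the barrier in electronic energy above the separated molecules at ωB97M-V/def2-TZVP//B3LYP-D3(BJ)/def2-SVP in the gas phase on the methyl-bearing carbon at oxygen path, 7.7 kcal/mol, and that on the methyl-bearing carbon at carbon path, 7.4 kcal/mol, are about the same. We write the gap beside them: the barrier in electronic energy above the separated molecules at ωB97M-V/def2-TZVP//B3LYP-D3(BJ)/def2-SVP in the gas phase of the methyl-bearing carbon at carbon path and that of the methyl-bearing carbon at oxygen path lie 0.3 kcal/mol apart, which counts as about the same. Is there a verdict to put on the board? The methyl-bearing carbon at carbon path and the methyl-bearing carbon at oxygen path lie too close to name a winner.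

What then tells the two transition states apart? One number asks how evenly the two forming bonds share their change at the saddle point, and the synchronicity at the transition state of the methyl-bearing carbon at carbon path, 0.79, is smaller than that at the transition state of the methyl-bearing carbon at oxygen path, 0.97. Where on the path do these saddle points sit? The transition state is early in both paths.

Then we turn to the two rings themselves. In `COB(OC)[C@H:7]1[C:3](Br)=[N:5][O:8][C@@H:9]1C`, C7 with its boron is bonded to C3 and C9 with its methyl group is bonded to O8. In `COB(OC)[C@H:7]1[O:8][N:5]=[C:3](Br)[C@@H:9]1C`, C7 is bonded to O8 and C9 is bonded to C3. We write their energies under them: the reaction energy in electronic energy between the separate, relaxed molecules of the two sides at ωB97M-V/def2-TZVP//B3LYP-D3(BJ)/def2-SVP in the gas phase on the methyl-bearing carbon at oxygen path, -58.2 kcal/mol, is lower than that on the methyl-bearing carbon at carbon path, -55.0 kcal/mol.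

One line remains, the same two saddle points from the method that supplied the geometries: the barrier in electronic energy above the separated molecules at B3LYP-D3(BJ)/def2-SVP in the gas phase on the methyl-bearing carbon at oxygen path, 2.4 kcal/mol, and that on the methyl-bearing carbon at carbon path, 2.0 kcal/mol, are about the same.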